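`N#CC/[CH:5]=[CH:1]/[CH2:4][O:2][CH:7]=[CH2:3]`

What does swapping the cyanomethyl group on C5 for a phenoxy group do to this rearrangement?

Start with the drawings, `[CH2:3]=[CH:7][O:2][CH2:4]/[CH:1]=[CH:5]/CC#N` for the cyanomethyl member and `[CH2:3]=[CH:7][O:2][CH2:4]/[CH:1]=[CH:5]/Oc1ccccc1` for the phenoxy member. In both, O2 carries a vinyl unit, C7 and C3, and is joined to the methylene C4. C4 is joined to C1, and C1 has its double bond to C5. In the cyanomethyl member, C5 carries a methylene that bears the cyano group. In the phenoxy member, C5 carries the oxygen of the phenoxy group directly. The varied group therefore sits on an atom that gains a bond.

The new bond C3-C5 forms and O2-C4 breaks. C7-O2 and C4-C1 each rise to a double bond, while C3-C7 and C1-C5 each drop to a single bond. The reacting atoms form a ring of six atoms, a chair at the transition state in both members.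

From the structures one would expect the cyanomethyl group to have a small influence on the transition state. The forecaster reasoned that this group could not conjugate with C1-C5. It expected the phenoxy oxygen to stabilise the reactant somewhat through conjugation. It reasoned that the breaking of O2-C4 would leave partial cationic character on C1, C4 and C5, and that an oxygen lone pair on C5 would stabilise this directly. The forecaster judged that this stabilisation should outweigh the conjugation given up by the reactant. It concluded that the phenoxy member would have the lower barrier and ventured a figure for the gap.

What follows is electronic energy at ωB97M-V/def2-TZVP on geometries from B3LYP-D3(BJ)/def2-SVP in the gas phase wherever nothing else is named, with each barrier counted from the reactant at its lowest located minimum. On the order of the two members, the blind forecast that the phenoxy member would have the lower barrier holds: the barrier in electronic energy above the reactant at its lowest located minimum at ωB97M-V/def2-TZVP//B3LYP-D3(BJ)/def2-SVP in the gas phase for the phenoxy member, 32.3 kcal/mol, is lower than that for the cyanomethyl member, 34.5 kcal/mol. The blind forecast of 2.0 kcal/mol for the gap by which the phenoxy member would lie below the other, both barriers taken in electronic energy above the reactant at its lowest located minimum at ωB97M-V/def2-TZVP//B3LYP-D3(BJ)/def2-SVP in the gas phase, came out 0.2 kcal/mol too small, which counts as a hit. Set side by side, the barrier in electronic energy above the reactant at its lowest located minimum at ωB97M-V/def2-TZVP//B3LYP-D3(BJ)/def2-SVP in the gas phase of the phenoxy member lies 2.2 kcal/mol below that of the cyanomethyl member.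

Now look at the transition states. The group stands on C5. The next bond to ask about is C3-C5, the one that forms at that atom. C3-C5 at the transition state of the phenoxy member, 2.40 Å, is longer than that bond at the transition state of the cyanomethyl member, 2.34 Å. The bond that breaks comes next. O2-C4 at the transition state of the cyanomethyl member, 1.93 Å, is shorter than that bond at the transition state of the phenoxy member, 2.01 Å.

How far have these two bonds come? The bond orders are of Wiberg's kind, in the IAO basis, at B3LYP-D3(BJ)/def2-SVP. The mean share of their change in bond order that the two forming and breaking bonds have made at the transition state of the cyanomethyl member, 43%, and that at the transition state of the phenoxy member, 46%, are about the same. Inside each member, the pair can be compared directly. At the transition state of the cyanomethyl member, O2-C4 is further along than C3-C5. At the transition state of the phenoxy member, C3-C5 is less advanced than O2-C4. How evenly do they change? The synchronicity at the transition state of the phenoxy member, 0.64, is smaller than that at the transition state of the cyanomethyl member, 0.74. As for the position along the path, the transition state is central in both members.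

The step ends at `C=C[C@@H](CC#N)CC=O` in one member and `C=C[C@@H](CC=O)Oc1ccccc1` in the other. For these two ends, the reaction energy in electronic energy between the separate, relaxed molecules of the two sides at ωB97M-V/def2-TZVP//B3LYP-D3(BJ)/def2-SVP in the gas phase for the phenoxy member, -16.8 kcal/mol, is higher than that for the cyanomethyl member, -18.1 kcal/mol.

Does the O2-C4 distance at the transition state go along with the barrier here?

In this pair the lower barrier in electronic energy above the reactant at its lowest located minimum at ωB97M-V/def2-TZVP//B3LYP-D3(BJ)/def2-SVP in the gas phase goes with the longer O2-C4 distance at the transition state.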